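How high is the barrier when a copper hydride meets the terminal alkene held on its own metal? The step in question is this one: `[CuH:5]<-1(<-[C:1]2N(C)C(C)=C(C)N2C)<-[CH:3](=[CH2:4]1)Cc1cc(c(cc1)OC(=O)C1CCCCC1)OC>>[Cu:5]([C@H:3]([CH3:4])Cc1cc(OC)c(cc1)OC(C1CCCCC1)=O)<-[C:1]1N(C(=C(N1C)C)C)C`. The step is an insertion of an alkene into a copper-hydrogen bond that leaves copper on the inner carbon. At the start Cu5 bears the hydrogen H5 and, side-on, the alkene C3-C4, in which C4 is the terminal carbon and C3 bears a benzyl group. The six-membered ring of that group carries a methoxy group and, on the neighbouring ring carbon, a cyclohexanecarboxylate ester. At the start Cu5 carries a tetramethyl imidazolylidene carbene. By the drawing, C4-H5 forms, and Cu5-H5 and Cu5-C4 break. In the end structure C4 is a methyl group, and C3, bonded to Cu5, keeps the benzyl group. OrbMol v2 (a neural network potential) yielded energies and geometries; OrbMol v2 aims to copy ωB97M-V/def2-TZVPD, and a small network taught at this level on like steps corrected both geometries and energies.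

The drawing leaves several matters open. Where in the cycle does this complex stand? This is one step of the cycle, from a complex taken as already formed. Which spin state applies? The complex was taken as a singlet throughout. Does the other orientation of the alkene enter the account? The direction of addition was set by the drawing and not found by the calculation, and the direction with Cu5 on C4 is not told here. Can another site, the ester perhaps, react in place of the alkene? No other reactive group of the molecule was tried.

The shape comes next, starting with the departing hydrogen. In the reactant form Cu5-H5 is 1.58 Å, at the transition state 1.62 Å. Its new partner follows. At the saddle point C4-H5 is 1.55 Å, in the product form 1.10 Å. Then comes the alkene itself. C3-C4 goes from 1.38 Å in the reactant form to 1.45 Å in the transition state and to 1.53 Å in the product form. The contact that lets go of the metal completes the picture of the moving atoms. Cu5-C4 runs from 2.02 Å in the reactant form to 2.04 Å in the transition state and to 2.88 Å in the product form. Two contacts remain on the metal at the end of the step. Cu5-C3 is 1.96 Å in the product form. Cu5-C1 is 1.92 Å in the transition state and 1.93 Å in the product form.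

The energies close the walk. The measure is gas-phase electronic energy, from the starting form. The complex needs a climb of 13.7 kcal/mol to the saddle point. The path was traced from one starting conformer. The second minimum sits 17.9 kcal/mol below the first. The product form then faces a return barrier of 31.6 kcal/mol. Electronic energies hold no zero-point energy, while a hydrogen moves in this step.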